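`C/[CH:6]=[CH:8]/[CH:2]=[CH:5]/C#N.C[CH:1]=[O:3]`

The single change sits on C1, the carbonyl carbon of the aldehyde: one member carries a methyl group there, the other a trifluoromethyl group. The aldehydes are `CC=O` and `O=CC(F)(F)F`, and each meets the same partner, `C/[CH:6]=[CH:8]/[CH:2]=[CH:5]/C#N`, which bears a cyano group on C5 and a methyl group on C6. The step of the methyl member is written `C/[CH:6]=[CH:8]/[CH:2]=[CH:5]/C#N.C[CH:1]=[O:3]>>C[C@@H:6]1[CH:8]=[CH:2][C@H:5](C#N)[C@@H:1](C)[O:3]1`. Two new bonds form in each member: C5-C1 and C6-O3. C2-C8 rises to a double bond, and C5-C2, C8-C6 and C1-O3 each drop to a single bond. The product ring holds six atoms: C1, C5, C2, C8, C6 and O3. The transition state of each member is exo, and its reacting atoms form a ring of six atoms. The varied group stands directly on C1, an atom that gains a bond. What does this replacement do to the barrier? How far has each new bond come at the transition state, how evenly do the bonds change, and where does the step end?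

The level is ωB97M-V/def2-TZVP//B3LYP-D3(BJ)/def2-SVP in the gas phase and the energies are given in electronic energy, unless something else is named; a barrier is counted from the separated molecules. In the calculation, going from the methyl member to the trifluoromethyl member lowers the barrier in electronic energy above the separated molecules at ωB97M-V/def2-TZVP//B3LYP-D3(BJ)/def2-SVP in the gas phase by 6.4 kcal/mol, from 24.1 kcal/mol to 17.7 kcal/mol.

The transition states come next. Bond orders are Wiberg bond orders in the IAO basis, at B3LYP-D3(BJ)/def2-SVP. The bond that forms at C1 itself is C5-C1. How far has it come in each member, and how far have the two new bonds come on average? The two members are about the same in the mean share of their change in bond order that the two forming bonds have made and the share of its change in bond order that C5-C1 has made, all at the transition state. The other new bond runs from O3, the atom joined to C1 in the carbonyl, to C6, the methyl-bearing end of the chain. How far has C6-O3 come? Here the calculation finds that the share of its change in bond order that C6-O3 has made at the transition state of the methyl member, 42%, is larger than that at the transition state of the trifluoromethyl member, 36%. How do the two new bonds stand against each other within the methyl member? At the transition state of the methyl member, C6-O3 and C5-C1 are about equally far along. And how evenly do the bonds change in each member? In the computed structures, the synchronicity at the transition state of the methyl member, 1.00, is larger than that at the transition state of the trifluoromethyl member, 0.92.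

Where does the step end? Each member ends in the six-membered ring, with the cyano group on C5 and the varied group on C1, the neighbour of O3. For this end point, the reaction energy in electronic energy between the separate, relaxed molecules of the two sides at ωB97M-V/def2-TZVP//B3LYP-D3(BJ)/def2-SVP in the gas phase for the trifluoromethyl member, -29.6 kcal/mol, is lower than that for the methyl member, -24.2 kcal/mol. A final comparison returns to the two barriers. In a second pair of computed values, the barrier in electronic energy above the separated molecules at B3LYP-D3(BJ)/def2-SVP in the gas phase for the methyl member, 19.8 kcal/mol, is higher than that for the trifluoromethyl member, 11.8 kcal/mol.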